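Look at the reaction as drawn, `CCO[CH2:6]/[CH:4]=[CH:9]\[CH:1]=[CH2:2]>>CCO/[CH:6]=[CH:4]\[CH:9]=[CH:1]/[CH3:2]`, and name the bonds that have to be made and broken: H6-C2 forms and H6-C6 breaks. Where is H6 going? Walk along the carbons and you read C6, C4, C9, C1, C2, a chain of five. C6 carries the ethoxy group through its oxygen, and it carries two hydrogens, one of them H6. C4-C9 is drawn as a double bond, C9-C1 as a single bond, C1-C2 as a double bond, and C2 is a methylene end. H6 travels from one end of this chain to the other.

Now ask what the carbons in between must do. Take them in turn, as bookkeeping between the two drawn structures and with no claim about timing. C6 gives up H6, and C6-C4 rises to a double bond. Then C4-C9 drops to a single bond. Then C9-C1 rises to a double bond. Then C1-C2 drops to a single bond, and C2, now holding the former H6, is a methyl carbon.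

What do you hold at the end? The two double bonds now stand one place along the chain: C6-C4 and C9-C1 in the product, where the reactant had C4-C9 and C1-C2. The oxygen is bonded to C6 on both sides of the arrow, and in the product C6 is a double-bond carbon with one hydrogen. The ethyl group stays as drawn. In the reactant, C6 and C1 stand on the same side of the C4-C9 double bond. Count what changes: one bond to hydrogen forms, one breaks, and four carbon-carbon bonds change order. How high is the pass between these two structures?

No structure was relaxed in a solvent: each number there rests on single points at the gas-phase geometries and is set against the gas phase; energies are electronic, at B3LYP-D3(BJ)/def2-SVP, the barrier counted from the minimum at the reactant end of the path; 0.5 kcal/mol or less counts as about the same. The calculation finds a barrier of 32.1 kcal/mol in the gas phase. For acetonitrile, the conductor-like model raises the barrier by 0.5 kcal/mol; SMD raises it by 0.2 kcal/mol: both count as about the same as in the gas phase. For toluene, the conductor-like model raises the barrier by 0.3 kcal/mol; SMD leaves it unchanged to the tenth of a kcal/mol: both count as about the same as in the gas phase. Acetonitrile and toluene leave the barrier about where the other does, 0.2 kcal/mol apart, both in the conductor-like model. Charges are IAO charges. The named atoms are the five chain carbons C6, C4, C9, C1 and C2 and the travelling hydrogen H6, and at them H6-C2 forms, H6-C6 breaks, C6-C4 and C9-C1 rise to double bonds, and C4-C9 and C1-C2 drop to single bonds. At the transition state the named atoms bear about as much charge, signs aside, as at the reactant end of the path. In every 100 steps computed alike whose named atoms bear about as much charge, signs aside, at the transition state, acetonitrile in the conductor-like model lowers the barrier in 48, raises it in 17 and leaves it about the same in 35: this step belongs to the 35 with about the same barrier; in SMD acetonitrile leaves this step's barrier about the same.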